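On one side of the step stands `C[C:5](C)=[C:8]=O`. Its C5 carries two methyl groups and is double-bonded to C8, and C8 carries a double-bonded oxygen. On the other side stands `COC(=O)OC[CH:9]=[O:1]`. Its C9 carries one hydrogen, is double-bonded to O1, and is bonded to a methylene carbon that links through oxygen to a methyl carbonate group.

The drawn product is `COC(=O)OC[C@H:9]1[C:5](C)(C)[C:8](=O)[O:1]1`. C5-C9 forms, C8-O1 forms, C5-C8 drops to a single bond, and C9-O1 drops to a single bond. C5, C8, C9 and O1 now make up a four-membered ring, and C8 still carries its double-bonded oxygen.

The saddle point of this step and the minima on both sides were optimised at B3LYP-D3(BJ)/def2-SVP. Every other level here is a single point on those geometries.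

How high is the barrier at the level of the geometry? Unless something else is named, an energy here is an electronic energy at B3LYP-D3(BJ)/def2-SVP in the gas phase, and a barrier is counted from the separated molecules. The calculation gives a barrier of 19.5 kcal/mol in electronic energy above the separated molecules at B3LYP-D3(BJ)/def2-SVP in the gas phase.

What do the single points give for the same saddle point? Take the functional of the geometry with another basis set. That single point returns a barrier of 18.2 kcal/mol in electronic energy above the separated molecules at B3LYP-D3(BJ)/6-31G(d)//B3LYP-D3(BJ)/def2-SVP in the gas phase. Then comes a second functional, with two basis sets. Its first single point has a barrier of 23.8 kcal/mol in electronic energy above the separated molecules at M06-2X/6-311+G(d,p)//B3LYP-D3(BJ)/def2-SVP in the gas phase. Its second has a barrier of 24.5 kcal/mol in electronic energy above the separated molecules at M06-2X/def2-TZVP//B3LYP-D3(BJ)/def2-SVP in the gas phase. A third functional, with one basis set, closes the series. Here the computed step has a barrier of 25.8 kcal/mol in electronic energy above the separated molecules at ωB97X-D/def2-TZVP//B3LYP-D3(BJ)/def2-SVP in the gas phase.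

What separates the two ends of the step, in the same order of levels? The level of the geometry has a reaction energy of -36.3 kcal/mol in electronic energy between the separate, relaxed molecules of the two sides at B3LYP-D3(BJ)/def2-SVP in the gas phase. The next single point has a reaction energy of -36.8 kcal/mol in electronic energy between the separate, relaxed molecules of the two sides at B3LYP-D3(BJ)/6-31G(d)//B3LYP-D3(BJ)/def2-SVP in the gas phase. The second functional gives a reaction energy of -36.2 kcal/mol in electronic energy between the separate, relaxed molecules of the two sides at M06-2X/6-311+G(d,p)//B3LYP-D3(BJ)/def2-SVP in the gas phase. With its other basis set, the calculation has a reaction energy of -35.3 kcal/mol in electronic energy between the separate, relaxed molecules of the two sides at M06-2X/def2-TZVP//B3LYP-D3(BJ)/def2-SVP in the gas phase. The third functional gives a reaction energy of -36.5 kcal/mol in electronic energy between the separate, relaxed molecules of the two sides at ωB97X-D/def2-TZVP//B3LYP-D3(BJ)/def2-SVP in the gas phase.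

How far does each single point stand from the barrier at the level of the geometry, and in which direction? Begin again with the functional of the geometry: going from B3LYP-D3(BJ)/def2-SVP to B3LYP-D3(BJ)/6-31G(d)//B3LYP-D3(BJ)/def2-SVP, in electronic energy in the gas phase, lowers the barrier, counted from the separated molecules, by 1.3 kcal/mol. For the second functional, the first basis set comes next: going from B3LYP-D3(BJ)/def2-SVP to M06-2X/6-311+G(d,p)//B3LYP-D3(BJ)/def2-SVP, in electronic energy in the gas phase, raises the barrier, counted from the separated molecules, by 4.3 kcal/mol. Its other basis set is the next case: going from B3LYP-D3(BJ)/def2-SVP to M06-2X/def2-TZVP//B3LYP-D3(BJ)/def2-SVP, in electronic energy in the gas phase, raises the barrier, counted from the separated molecules, by 5.0 kcal/mol. The series ends with the third functional: going from B3LYP-D3(BJ)/def2-SVP to ωB97X-D/def2-TZVP//B3LYP-D3(BJ)/def2-SVP, in electronic energy in the gas phase, raises the barrier, counted from the separated molecules, by 6.3 kcal/mol.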